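Student: When `C=C/[CH:7]=[N+:8](\[CH2-:4])C` meets `[CH:5]#[C:1]C`, what actually happens to the bonds on the way to the ring, and how high is the hill?

Tutor: Start with the bonds, named by their atom labels. C7-C1 forms and C4-C5 forms; these are the two new carbon-carbon bonds. Nothing breaks outright. Written with labels, the whole change is `C=C/[CH:7]=[N+:8](/C)[CH2-:4].C[C:1]#[CH:5]>>C=C[C@@H:7]1[N:8](C)[CH2:4][CH:5]=[C:1]1C`. In the first partner, `C=C/[CH:7]=[N+:8](/C)[CH2-:4]`, the positively charged N8 sits between C7, which carries a vinyl group, and the negatively charged methylene C4. In the second partner, `C[C:1]#[CH:5]`, C1 carries a methyl group and C5 carries a hydrogen. C7 is joined to C1 and C4 to C5, so a ring closes, and the product `C=C[C@H:7]1[C:1](C)=[CH:5][CH2:4][N:8]1C` is a ring of five atoms as drawn, without formal charges. Within it, C7-N8 drops to a single bond, and the triple bond C1-C5 is drawn as a double bond in the product.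

That leaves questions which the drawing alone leaves open. Where along the path does the transition state lie? How high is it? And where do the two new bonds stand at each point we stop at?

Two conventions are needed, and then we can walk. On language, by bond order is meant the Wiberg bond order in the IAO basis. On energies, what follows is electronic energy at B3LYP-D3(BJ)/def2-SVP in the gas phase wherever nothing else is named, with each barrier counted from the complex of the two partners.

Our opening stop is the top of the hill, and as to its place, the transition state lies at 25% of the stretch of the path in which the bonds change. Look there at the two gaps that have to close, one at the vinyl-bearing carbon and one at the methylene end: at 25% of the stretch of the path in which the bonds change the electronic energy at B3LYP-D3(BJ)/def2-SVP in the gas phase is 6.0 kcal/mol above the complex of the two partners, with C7-C1 at 2.67 Å (bond order 0.16), C4-C5 at 2.29 Å (0.29). The reacting atoms form a ring of five atoms at this saddle point. In the calculation, judged by how far the bond changes have come, the transition state is early.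

Now walk on toward the product and keep your eye on the same two distances and their bond orders, and on the sign of the energy. At the next stop, at 73% of the stretch of the path in which the bonds change the electronic energy at B3LYP-D3(BJ)/def2-SVP in the gas phase is 29.8 kcal/mol below the complex of the two partners, with C7-C1 at 2.09 Å (bond order 0.66), C4-C5 at 1.62 Å (0.93). Compare the two stops for yourself, bond by bond.

You may also ask when each new bond reaches its midpoint. For one of them, C4-C5 is half changed at 39% of the stretch of the path in which the bonds change; for the other, C7-C1 is half changed at 58% of that stretch. As to the form of the whole journey, the path has a single stage.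

That brings us back to your question about the hill. The path we have walked has a barrier of 6.0 kcal/mol in electronic energy above the complex of the two partners at B3LYP-D3(BJ)/def2-SVP in the gas phase. Energies recomputed on the same geometries give a barrier of 7.7 kcal/mol in electronic energy above the complex of the two partners at ωB97M-V/def2-TZVP//B3LYP-D3(BJ)/def2-SVP in the gas phase.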